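The molecule is an allyl vinyl sulfide: one sulfur atom carries an allyl group on one side and a vinyl group on the other, and the product is an open-chain thioaldehyde with a terminal alkene. The labelled reaction is `[CH2:5]=[CH:2][CH2:8][S:9][CH:3]=[CH2:6]>>[CH2:5]([CH:2]=[CH2:8])[CH2:6][CH:3]=[S:9]`. As drawn, C6-C5 forms between the two terminal methylene carbons, and S9-C8 breaks. In the transition state the reacting atoms form a ring of six atoms, a chair.

In the order reactant end of the path, transition state, product end, the bonds that change have these Wiberg orders (IAO basis, at B3LYP-D3(BJ)/def2-SVP): C6-C5 0.00, 0.41, 0.97; S9-C8 0.97, 0.45, 0.00; C3-S9 1.08, 1.41, 1.94; C8-C2 1.05, 1.45, 1.98; C6-C3 1.92, 1.51, 1.04; C2-C5 1.95, 1.46, 1.03.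

C6-C5 joins the end of the vinyl group to the end of the allyl group, S9-C8 is the bond from sulfur to the allylic methylene, and the calculation shows that at the transition state the bonds that form or break have gone through about the same share of their change in bond order: 42% to 53%.

In e, and once more in the order reactant end of the path, transition state, product end, the labelled atoms bear these IAO charges, at B3LYP-D3(BJ)/def2-SVP: C6 -0.31, -0.24, -0.25; C3 -0.24, -0.25, -0.16; S9 0.15, -0.03, -0.02; C8 -0.31, -0.26, -0.29; C2 -0.12, -0.13, -0.12; C5 -0.29, -0.24, -0.23.

S9 is the sulfur atom, bonded in the reactant to the allylic methylene C8 and to the vinyl carbon C3, and in the product it is the doubly bonded end of the thioaldehyde group; among the labelled atoms S9 has become more negative by 0.18 e on the way to the transition state, more than any other. Of the whole shift in charge on the labelled atoms the larger part lies before the transition state. The Wiberg orders of an atom's own changing bonds, summed at the reactant end of the path, then at the transition state, then at the product end: S9 (S9-C8 and C3-S9): 2.05, 1.86, 1.94, with a value at the transition state that is neither its lowest nor its highest by as much as 0.10. For the passage of the allyl vinyl sulfide through the chair, the computed result is a barrier in electronic energy above the reactant at its lowest located minimum at ωB97M-V/def2-TZVP//B3LYP-D3(BJ)/def2-SVP in the gas phase that comes to 26.9 kcal/mol.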